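Which bonds change in the step `C[C:9]1(O)C[O:5][CH2:3]1>>C[C@@H:9](O)C[O+:5]=[CH-:3]`, and how far is its barrier corrected? C9-H3 forms, C3-H3 and C9-C3 break, and C3-O5 rises to a double bond. The bonds that change in this step: a carbon-hydrogen bond forms, a carbon-carbon bond breaks, a carbon-hydrogen bond breaks and a carbon-oxygen single bond becomes a double bond; the members of its class, steps that start from one molecule, drawn from two public data sets and recomputed here, share this pattern. The class takes in which changing bonds share an atom and leaves out all else in a structure; in size the members go up to 10 non-hydrogen atoms. The reactant `C[C:9]1(O)C[O:5][CH2:3]1` is an oxetane, a four-membered ring of C9, C3, O5 and one further methylene carbon. C9 is the ring carbon that bears a methyl group and a hydroxyl group, and as drawn it carries no hydrogen. C3 is a ring methylene carbon, bonded to O5 and to C9, and H3 is one of its two hydrogens. O5 is the ring oxygen, bonded to C3 and to the other methylene carbon. The product `[CH-:3]=[O+:5]C[C@@H:9](C)O` is an open chain. C9 now bears the former H3 along with its methyl and hydroxyl groups and is a stereocentre as drawn. O5 carries a formal positive charge. C3 keeps one hydrogen, has O5 as its only other partner and carries a formal negative charge. One level throughout, B3LYP-D3(BJ)/def2-SVP, gas phase, geometries and harmonic frequencies included; in this class one molecule passes through the saddle point; each barrier is taken from the minimum at the reactant end of the path. Zero-point energy is what a molecule's vibrations keep at absolute zero; a barrier takes in its change from starting point to saddle point. The electronic barrier of this step, 78.7 kcal/mol, becomes 75.0 kcal/mol with zero-point energy: the correction amounts to -3.7 kcal/mol. 199 steps counted for the class: a median correction of -4.3 kcal/mol, four in five between -5.3 kcal/mol and -3.2 kcal/mol; this step's correction lies inside that range. With only the electronic barrier of a further step in hand: take off 4.3 kcal/mol, keep 1.1 kcal/mol as margin; at least four of five counted steps lay inside. Here: 78.7 kcal/mol less 4.3 kcal/mol leaves 74.4 kcal/mol, against 75.0 kcal/mol computed: 0.6 kcal/mol apart, inside the margin.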